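`N/[CH:6]=[CH:5]\O.C=[CH:2][NH:8]N`

Question: along what path do these two molecules combine, and where on that path does the highest point lie?

Two bonds have to be made, C2-C6 and N8-C5, and one has to be broken, N8-C2, in the reaction `N/[CH:6]=[CH:5]\O.C=[CH:2][NH:8]N>>C=[CH:2][C@H:6](N)[C@H:5](O)[NH:8]N`. In addition, C5-C6 drops to a single bond.

The structures show what has to move. In `N/[CH:6]=[CH:5]\O`, C6 carries the amino group, C5 carries the hydroxyl group, and the two carbons are joined by a double bond. In `C=[CH:2][NH:8]N`, C2 is joined by a double bond to a terminal methylene and by a single bond to N8, which carries a further nitrogen. In `C=[CH:2][C@H:6](N)[C@H:5](O)[NH:8]N`, C2 has its methylene partner as before and is bonded to C6, C6 is bonded to C5, and C5 is bonded to N8. The two-carbon unit of one molecule now stands between C2 and N8 of the other, and the amino and hydroxyl groups stay on the carbons that carried them. At the transition state the reacting atoms C2, C6, C5 and N8 form a ring of four atoms.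

That leaves the following open. How high is the barrier? Where along the path does the transition state lie? Do the bonds change in one movement or one after the other, and which of them has come furthest at the transition state?

Bond orders are Wiberg bond orders in the IAO basis. For the heights along the path, unless something else is named, an energy here is an electronic energy at B3LYP-D3(BJ)/def2-SVP in the gas phase, and a barrier is counted from the complex of the two partners.

The distances to follow on the way up are the gaps C2-C6 and N8-C5 and the length of N8-C2, each with its bond order beside it. 26% into the stretch of the path in which the bonds change, the electronic energy at B3LYP-D3(BJ)/def2-SVP in the gas phase stands at 54.5 kcal/mol above the complex of the two partners; C2-C6 is 2.43 Å long (bond order 0.13), N8-C5 is 1.87 Å long (0.36), N8-C2 is 1.46 Å long (0.97).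

Next comes the saddle point itself. Where does it lie? The transition state comes at 45% of the stretch of the path in which the bonds change, and judged by how far the bond changes have come, the transition state is central. For the height of that saddle point, the calculation gives a barrier of 62.1 kcal/mol in electronic energy above the complex of the two partners at B3LYP-D3(BJ)/def2-SVP in the gas phase. Beside it stands a barrier of 62.3 kcal/mol in electronic energy above the complex of the two partners at ωB97M-V/def2-TZVP//B3LYP-D3(BJ)/def2-SVP in the gas phase.

Which of the three bonds has come furthest there? At the transition state, C2-C6 is less advanced than N8-C5, and at the transition state, N8-C2 is less advanced than N8-C5.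

Now the sequence over the whole stretch. Do the changes run in one movement or in separate stages? Along the path the bonds change in one stage. Within it, how does the bond that breaks stand against the two that form? Along the path N8-C2 lags behind C2-C6, and along the path N8-C2 lags behind N8-C5. At what point of the stretch does each bond pass its midway mark? C2-C6 is half changed at 50% of the stretch of the path in which the bonds change; N8-C5 is half changed at 32% of that stretch; N8-C2 is half changed at 69% of that stretch.

On the other side of the saddle point the same three distances are the ones to read: C2-C6, N8-C5 and N8-C2. 100% into the stretch of the path in which the bonds change, the electronic energy at B3LYP-D3(BJ)/def2-SVP in the gas phase stands at 15.2 kcal/mol above the complex of the two partners; C2-C6 is 1.54 Å long (bond order 0.99), N8-C5 is 1.45 Å long (0.97), N8-C2 is 2.16 Å long (0.13). The point at 100% of that stretch is not the path's end: its energy stands 21.0 kcal/mol above the minimum at the product end of the path. The reaction carries a -5.8 kcal/mol reaction energy in electronic energy between the minima at the two ends of the path at B3LYP-D3(BJ)/def2-SVP in the gas phase.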